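`Cc1ccc([C:9](=[CH:10]/[CH:4]=[CH2:5])/[CH:11]=[CH:8]\[CH3:1])cc1`

Notes to self on the C9 pair. Reading the drawing: the methyl carbon C1 holds H1, the methylene end C5 holds only its two hydrogens, and their neighbours C8 and C4 carry one hydrogen each. The one group that differs sits on C9, the middle carbon of the chain C1, C8, C11, C9, C10, C4, C5. In one member it is 4-methylphenyl, `C=C/C=C(\C=C/C)c1ccc(C)cc1`, and in the other ethyl, `C=C/C=C(\C=C/C)CC`. The step, with labels, for the 4-methylphenyl member: `Cc1ccc([C:9](=[CH:10]/[CH:4]=[CH2:5])/[CH:11]=[CH:8]\[CH3:1])cc1>>Cc1ccc([C:9](/[CH:10]=[CH:4]\[CH3:5])=[CH:11]/[CH:8]=[CH2:1])cc1`. H1-C5 forms and H1-C1 breaks. C1-C8 and C4-C10 rise to double bonds and C4-C5 and C8-C11 drop to single bonds. C9 gains no bond and loses none: C9-C10 drops to a single bond and C11-C9 rises to a double bond. The group stands three bonds from C1 and three bonds from C5. In each member, the two sides are drawn as the same molecule.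

The forecaster reasoned that C9 would carry essentially no share of the character developing along the chain at the transition state. It reasoned that a 4-methylphenyl group should gain very little there. The forecaster judged that the ring should be forced out of the triene plane in the reactant, with only modest stabilisation there too. The ethyl group was expected to conjugate in neither state. Both groups should point outward from where H1 travels. The forecaster concluded that the two barriers should sit close together, with no clear winner.

Energies are given in electronic energy at ωB97M-V/def2-TZVP//B3LYP-D3(BJ)/def2-SVP in the gas phase, unless something else is named, and a barrier is counted from the reactant at its lowest located minimum. On the barriers themselves, the blind forecast that the two barriers would come out about the same does not hold: the barrier in electronic energy above the reactant at its lowest located minimum at ωB97M-V/def2-TZVP//B3LYP-D3(BJ)/def2-SVP in the gas phase for the ethyl member, 28.5 kcal/mol, is higher than that for the 4-methylphenyl member, 27.2 kcal/mol. The blind forecast of 0.6 kcal/mol for the gap between the two barriers in electronic energy above the reactant at its lowest located minimum at ωB97M-V/def2-TZVP//B3LYP-D3(BJ)/def2-SVP in the gas phase came out 0.7 kcal/mol too small. Going from one member to the other, the barrier in electronic energy above the reactant at its lowest located minimum at ωB97M-V/def2-TZVP//B3LYP-D3(BJ)/def2-SVP in the gas phase of the 4-methylphenyl member lies 1.3 kcal/mol below that of the ethyl member.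

Now the transition states, bond by bond. The bond orders are of Wiberg's kind, in the IAO basis, at B3LYP-D3(BJ)/def2-SVP. Start with the 4-methylphenyl member and the two bonds to H1. In the optimised saddle point, H1-C5 at the transition state of the 4-methylphenyl member, 1.38 Å, and H1-C1, 1.37 Å, are about the same. As for progress, at the transition state of the 4-methylphenyl member, H1-C1 and H1-C5 are about equally far along. Turning to the ethyl member, H1-C5 at the transition state of the ethyl member, 1.37 Å, and H1-C1, 1.38 Å, are about the same, and H1-C1 and H1-C5 are about equally far along at the transition state of the ethyl member. Side by side, the two members are about the same in the H1-C5 distance, the H1-C1 distance, the mean share of their change in bond order that the two forming and breaking bonds have made and the synchronicity, all at the transition state. Along the path, the transition state is central in both members.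

Where the step ends: each side is the same molecule as drawn, and in the calculation the reaction energy in electronic energy between the separate, relaxed molecules of the two sides at ωB97M-V/def2-TZVP//B3LYP-D3(BJ)/def2-SVP in the gas phase for the ethyl member, 0.0 kcal/mol, and that for the 4-methylphenyl member, 0.0 kcal/mol, are about the same. One further pair of barriers goes in these notes: the barrier in electronic energy above the reactant at its lowest located minimum at B3LYP-D3(BJ)/def2-SVP in the gas phase for the ethyl member, 20.9 kcal/mol, and that for the 4-methylphenyl member, 20.8 kcal/mol, are about the same.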